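`N#C/[CH:3]=[CH:5]/[CH:4]=[CH2:9].CC(=O)/[CH:6]=[CH:1]/Cl>>CC(=O)[C@H:6]1[C@@H:3](C#N)[CH:5]=[CH:4][CH2:9][C@@H:1]1Cl`

`C/[CH:3]=[CH:5]/[CH:4]=[CH2:9].CC(=O)/[CH:6]=[CH:1]/Cl>>CC(=O)[C@H:6]1[C@@H:3](C)[CH:5]=[CH:4][CH2:9][C@@H:1]1Cl`

As drawn, from left to right, either reaction is a Diels-Alder reaction.

The cyano member and the methyl member share one dienophile, a ketone with the double bond C1-C6: its acetyl group stands on C6, its chlorine atom on C1, and the two lie trans across that bond. Both dienes also share one carbon chain, running C9, C4, C5, C3, with a methylene end at C9 and double bonds at C9-C4 and C5-C3. In each reaction two new bonds form, C9-C1 and C3-C6, and no bond breaks as drawn. C1-C6, C9-C4 and C5-C3 each drop to a single bond, while C4-C5 rises to a double bond. The one group that is changed stands on C3, at the far end of the diene from the methylene: a cyano group in the cyano member, a methyl group in the methyl member. It sits directly on a reacting atom, one that gains a bond to C6. Each product is a six-membered ring, a cyclohexene with its double bond at C4-C5 and a methylene at C9. C1 carries the chlorine atom, C6 the acetyl group, and C3 the cyano or methyl group, with C6 bonded to both C1 and C3.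

Two barriers that lie 1.0 kcal/mol or less apart count as too close to call; the energies in both media rest on the geometries optimised in the gas phase; the kind of energy and the level stay the same throughout: electronic energy, at B3LYP-D3(BJ)/def2-SVP; both members' barriers are counted from the separated molecules. For the cyano member the barrier in the gas phase is 9.8 kcal/mol, for the methyl member it is 10.0 kcal/mol; with 0.2 kcal/mol between the two, the barriers are too close to call. The cyano member's barrier stands at 11.6 kcal/mol and the methyl member's at 10.1 kcal/mol in a conductor-like polarizable continuum model of acetonitrile, a gap of 1.5 kcal/mol with the methyl member as the lower. From the gas phase to the conductor-like model of acetonitrile the cyano member's barrier moves by +1.8 kcal/mol and the methyl member's by +0.1 kcal/mol; with its sign, as the methyl member's barrier less the cyano member's, the gap reads +0.2 kcal/mol and then -1.5 kcal/mol: a move of 1.7 kcal/mol. With 3,459 pairs of 3,704 reactions of this class counted, a single barrier moves by a median of 0.8 kcal/mol, the gap of a pair by a median of 0.4 kcal/mol, signs left aside; eight of ten gaps keep within 1.0 kcal/mol; the order that is called in the gas phase, in 2,014 pairs, stands in the conductor-like model of acetonitrile in 1,714, is turned round in 3 and is too close to call in 297; the count holds this pair too. Turning to a further pair of the class, the estimate of the gap in the conductor-like model of acetonitrile is the gap in the gas phase, to within 1.0 kcal/mol in eight cases of ten; the barriers themselves move at least twice as far: 0.8 kcal/mol in the median against 0.4 kcal/mol; the 1.0 kcal/mol comes from the spread of the gaps' moves and holds nothing of the error of the continuum model. For this pair the gap's move is 1.7 kcal/mol: beyond the 1.0 kcal/mol of eight in ten; the order of the two is too close to call in the gas phase and called in the conductor-like model of acetonitrile, with the methyl member the lower.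

How often such an estimate holds was counted on some computed cases of the class; for further cases it may hold less often.

Outside that comparison, on the same geometries, the more reliable ωB97M-V/def2-TZVP gives gas-phase barriers of 16.8 kcal/mol for the cyano member and 16.7 kcal/mol for the methyl member.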